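Question: which bonds change, and how does the energy run along the path, in the step `CO[c:3]1[cH:7][cH:5]oc(=O)[cH:9]1.C[C:2]#[C:4]C(F)(F)F>>CO[C:3]1=[CH:7][C@H:5]2OC(=O)[C@@H:9]1[C:2](C)=[C:4]2C(F)(F)F`?

As drawn, from left to right, this step is a Diels-Alder reaction of a 2-pyrone with an alkyne.

The pyrone ring carries its methoxy group on C3, between C7 and C9. C9 stands next to the ring carbonyl carbon, and C5 is bonded to the ring oxygen. Each of C5, C7 and C9 carries one hydrogen. On the alkyne, C2 bears the methyl group and C4 the trifluoromethyl group. Two bonds form, C9-C2 and C5-C4, so C5 and C9 become the bridgeheads of a bicyclic adduct. The drawn product has double bonds at C3-C7 and C2-C4.

From these structures the forecaster expected a single stage, with one transition state and no intermediate. It reasoned that the methoxy group on C3 would push electron density onto C9. It argued that the trifluoromethyl group would make C2 the site for nucleophilic attack, since negative charge should then sit on C4 beside that group. C9-C2 should therefore change before C5-C4 along the path. The forecaster reasoned that the pyrone ring would give up stabilisation on the way to the bridged adduct and that an alkyne would react less readily than an alkene. Those two costs would weigh on the barrier. The forecaster expected the forming bonds to be still long at the transition state, and that state should lie central between the two ends.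

On conventions, the level is B3LYP-D3(BJ)/def2-SVP in the gas phase and the energies are given in electronic energy, unless something else is named; a barrier is counted from the complex of the two partners. The bond orders are of Wiberg's kind, in the IAO basis and the charges are IAO charges.

The atoms to watch along the path are C9 with C2 and C5 with C4. 23% into the stretch of the path in which the bonds change, the electronic energy at B3LYP-D3(BJ)/def2-SVP in the gas phase stands at 23.8 kcal/mol above the complex of the two partners; C9-C2 is 2.51 Å long (bond order 0.13), C5-C4 is 2.36 Å long (0.15).

Where does the transition state lie? The transition state comes at 41% of the stretch of the path in which the bonds change. The blind forecast that the transition state would be central does not hold: the two forming bonds have made 33% of their change in bond order at the transition state, on average: by that measure (under 40% early, over 60% late) it is early; where it lies on the way, in per cent of the stretch, is another measure.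

How high does the path climb there? The calculation gives a barrier of 28.6 kcal/mol in electronic energy above the complex of the two partners at ωB97M-V/def2-TZVP//B3LYP-D3(BJ)/def2-SVP in the gas phase. The path's own level gives a barrier of 27.3 kcal/mol in electronic energy above the complex of the two partners at B3LYP-D3(BJ)/def2-SVP in the gas phase. The blind forecast of 23.0 kcal/mol for the barrier in electronic energy above the complex of the two partners at B3LYP-D3(BJ)/def2-SVP in the gas phase lies 4.3 kcal/mol under the calculated value.

Do the two forming bonds change together or one after the other? C9-C2 is half changed at 55% of the stretch of the path in which the bonds change, and C5-C4 is half changed at 50% of that stretch. The blind forecast that C9-C2 would change before C5-C4 along the path stays open: the calculation does not settle it.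

Back to C9-C2 and C5-C4 once more: 100% into the stretch of the path in which the bonds change, the electronic energy at B3LYP-D3(BJ)/def2-SVP in the gas phase stands at 13.9 kcal/mol below the complex of the two partners; C9-C2 is 1.64 Å long (bond order 0.90), C5-C4 is 1.58 Å long (0.94). At 100% of that stretch the path is not yet at its end: the energy there lies 15.5 kcal/mol above the minimum at the product end of the path. In the calculation the whole step has a reaction energy of -29.4 kcal/mol in electronic energy between the minima at the two ends of the path at B3LYP-D3(BJ)/def2-SVP in the gas phase.

How many stages does the path have? The blind forecast that the path would run in one stage holds: the path has a single stage.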